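The forecaster saw the structures, the bonds that change, the level and the medium. It saw no energy, no length and no bond order. The reaction as drawn is `[BH3-:3][NH3+:5].COC(OC)[C:1](C)=[O:2]>>[BH2:3][NH2:5].COC(OC)[C@H:1](C)[OH:2]`. As drawn, from left to right, this step is a transfer of two hydrogens from an amine borane to a carbonyl group. Partner A is `[BH3-:3][NH3+:5]`, which bears B3, N5, H3 and H5, and partner B is `COC(OC)[C:1](C)=[O:2]`, which bears C1 and O2.

In partner A, B3 carries H3, N5 carries H5, and B3 and N5 are bonded to each other. In partner B, C1 carries a methyl group and a carbon bearing two methoxy groups, and C1 is double-bonded to O2. Two bonds form, H3-C1 and H5-O2, and two break, B3-H3 and H5-N5. C1-O2 drops to a single bond. On the right-hand side B3 and N5 remain bonded, the former H3 sits on C1, the former H5 sits on O2, and the carbon with two methoxy groups is unchanged.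

The forecaster reasoned that partner A would be a good hydride donor, with its boron-hydrogen bonds polarized toward hydrogen. It thought the nitrogen-hydrogen bonds acidic enough for H5 to move in the same event. The forecaster argued that the two oxygen atoms on the carbon next to C1 would make C1 somewhat more electrophilic. It reasoned that two molecules would have to gather into one tightly organized cycle, and that the free energy barrier should carry an entropic penalty on top of the electronic one. For the geometry, the forecaster pictured H3 lying between B3 and C1 at the saddle point, with B3-H3 stretched and H3-C1 only partly formed. It judged that the transition state would be central.

The height of the step is the natural place to begin. Unless something else is named, an energy here is a free energy (harmonic, 1 atm) at ωB97M-V/def2-TZVP on geometries from B3LYP-D3(BJ)/def2-SVP in the gas phase, and a barrier is counted from the separated molecules. On that footing the calculation gives a barrier in free energy (harmonic, 1 atm) above the separated molecules at ωB97M-V/def2-TZVP//B3LYP-D3(BJ)/def2-SVP in the gas phase that comes to 15.5 kcal/mol. The blind forecast of 29.0 kcal/mol for the barrier in free energy (harmonic, 1 atm) above the separated molecules at ωB97M-V/def2-TZVP//B3LYP-D3(BJ)/def2-SVP in the gas phase lies 13.5 kcal/mol over the calculated value. Comparing the two sides of the equation, the computed figure is a reaction energy of -21.3 kcal/mol in free energy (harmonic, 1 atm) between the separate, relaxed molecules of the two sides at ωB97M-V/def2-TZVP//B3LYP-D3(BJ)/def2-SVP in the gas phase.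

The next matter is the structure at the top of the climb. The saddle point carries a single imaginary frequency of 755i cm-1, and the path runs in one stage. In the motion of that mode, H3-C1 makes up 37% of the stretching of the four forming and breaking bonds in the imaginary mode, and H5-O2 makes up 30% of the stretching of the four forming and breaking bonds in the imaginary mode.

Consider H3 and its two bonds. The path opens with a B3-H3 distance of 1.23 Å at the reactant end of the path, and the optimised structure has a B3-H3 distance of 1.37 Å at the transition state. The forecast of 1.40 Å for B3-H3 is 0.03 Å longer than the calculated value and counts as a hit. On the carbon side, the path closes with an H3-C1 distance of 1.11 Å at the product end of the path, and the saddle structure has an H3-C1 distance of 1.38 Å at the transition state. The forecast of 1.45 Å for H3-C1 is 0.07 Å longer than the calculated value and counts as a hit. For H5, N5 holds it at an H5-N5 distance of 1.02 Å at the reactant end of the path. The same structure has an H5-N5 distance of 1.16 Å at the transition state and an H5-O2 distance of 1.36 Å. Along the path H3-C1 and H5-O2 change together.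

Bringing the partners into their shapes at the saddle point has a price: the electronic distortion energy of partner B at B3LYP-D3(BJ)/def2-SVP in the gas phase, 17.5 kcal/mol, is smaller than that of partner A, 20.9 kcal/mol. Next comes an electronic interaction energy of -41.6 kcal/mol between the two distorted partners at the transition state at B3LYP-D3(BJ)/def2-SVP in the gas phase. Between the frontier orbitals of the partners, the gap from the HOMO of partner A to the LUMO of partner B at B3LYP-D3(BJ)/def2-SVP, 6.6 eV, and the gap from the HOMO of partner B to the LUMO of partner A at B3LYP-D3(BJ)/def2-SVP, 6.8 eV, are about the same.

Charge is a further measure of what moves between the molecules. Charges are IAO charges and bond orders are Wiberg bond orders in the IAO basis, at B3LYP-D3(BJ)/def2-SVP. In these terms, partner A has given up 0.26 e of charge at the transition state, and partner B has taken up 0.26 e of charge at the transition state. O2 goes from a charge of -0.40 e on O2 at the reactant end of the path to a charge of -0.55 e on O2 at the transition state. B3 goes from a charge of -0.35 e on B3 at the reactant end of the path to a charge of -0.16 e on B3 at the transition state.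

How far each bond has come is the remaining question. For the two new bonds to hydrogen, the bond order of H5-O2 at the transition state, 0.30, is smaller than that of H3-C1, 0.42. For the two bonds being given up, the bond order of B3-H3 at the transition state, 0.50, is smaller than that of H5-N5, 0.59. The pair of heavy-atom bonds shows a bond order of 1.35 for C1-O2 at the transition state and a bond order of 0.92 for B3-N5. B3-H3 has made 48% of its change in bond order, and H3-C1 has made 45% of its change in bond order. At the transition state, B3-H3 and H3-C1 are about equally far along. On average the four forming and breaking bonds stand at 41% of their change in bond order at the transition state, with a synchronicity of 0.91 at the transition state. The blind forecast that the transition state would be central holds: this is a central transition state.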